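Which bonds have to be made and which broken? The reaction as drawn gives the answer: `CCC[C:3]1=[CH:1][CH:5]=[CH:6][S:2][C:8]1(C)C>>CCC[C:3](/[CH:1]=[CH:5]\[CH:6]=[S:2])=[C:8](C)C`.

The step drawn here, read from left to right, is a six-electron ring opening of a 2H-thiopyran, in which the bond from sulfur to the saturated ring carbon breaks, to an open-chain thiocarbonyl compound with a cis middle double bond.

Which bond is lost, and does any new one appear? S2-C8 breaks. No bond forms between two atoms that are unbonded in the reactant, and the five other links of the ring survive as links of the chain.

What is the molecule on the left? It is a six-membered ring of one sulfur and five carbons, with two carbon-carbon double bonds. These double bonds are C3-C1 and C5-C6, and C1-C5 is the single bond between them. S2 is singly bonded to C6 and to C8, and C8 is singly bonded to C3.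

What is the molecule on the right? It is an unbranched run of six atoms, S2, C6, C5, C1, C3 and C8, with alkyl groups on its carbons. S2-C6 rises to a double bond, C1-C5 rises to a double bond, and C8-C3 rises to a double bond. C3-C1 drops to a single bond, and C5-C6 drops to a single bond.

What sits at these atoms? C8 carries two methyl groups and no hydrogen, and C3 carries a propyl chain. C1, C5 and C6 carry one hydrogen each, and S2 carries no substituent.

Reaction energies are differences between the reactant and the product, each at its lowest located minimum; the comparison is of electronic energies in the gas phase; both levels are run on one set of geometries, from B3LYP-D3(BJ)/def2-SVP.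

At M06-2X/def2-TZVP this step's reaction energy is 19.2 kcal/mol; at ωB97M-V/def2-TZVP it is 20.6 kcal/mol: a shift of +1.4 kcal/mol.

For this class (290 counted steps), the median shift is +1.4 kcal/mol, with eight of ten between +0.8 kcal/mol and +1.7 kcal/mol; among those counted, this step lies inside that span.

With a further step of this class in hand, add 1.4 kcal/mol to the value at M06-2X/def2-TZVP, and the result estimates its reaction energy at ωB97M-V/def2-TZVP, usually to within 0.6 kcal/mol, that span's farthest reach from its median; that margin is on the change of level alone.

Worked on this step, 19.2 kcal/mol plus 1.4 kcal/mol makes 20.6 kcal/mol: the value at ωB97M-V/def2-TZVP, to the tenth.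

How often such an estimate holds was counted on some computed cases of the class; for further cases it may hold less often.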